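`CCC[C:4]1=[CH:5][C@@:3](C)([C:6](=O)OC)[CH:7]=[CH:8]1`

Before any numbers, look at what is drawn around the reacting atoms. The ring has five carbons, and C3 is its one saturated carbon. C3 carries a methyl group and the ester group, attached through the ester carbon C6. Its ring neighbours are C5 and C7, each with one hydrogen. C7 is double-bonded to C8, and C5 is double-bonded to C4, which carries the propyl chain. The step as drawn is `CCC[C:4]1=[CH:5][C@@:3](C)([C:6](=O)OC)[CH:7]=[CH:8]1>>CCC[C:4]1=[CH:8][C@H:7]([C:6](=O)OC)[C:3](C)=[CH:5]1`. As drawn, from left to right, this step is a [1,5]-sigmatropic shift of an acyl group around a cyclopentadiene ring.

C6-C3 breaks and C6-C7 forms. Around the ring, C3-C5 rises to a double bond and C8-C4 rises to a double bond, while C7-C8 drops to a single bond and C4-C5 drops to a single bond. On the right-hand side C7 is the saturated carbon, holding a hydrogen and the ester group, and C3 is an alkene carbon that keeps its methyl group. The propyl chain stays on C4.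

The forecaster reasoned that this would be one pericyclic event with no intermediate. The forecaster argued that the carbonyl system of the ester could interact with the diene orbitals at the transition state. The forecaster concluded that a carbonyl-bearing carbon should move far more easily than a plain alkyl carbon. The forecaster expected a barrier somewhat below that of a hydrogen shift in comparable dienes. The forecaster expected C6-C3 to break and C6-C7 to form in concert. The transition state should sit about midway.

Now follow the path from the reactant end. Unless something else is named, an energy here is an electronic energy at B3LYP-D3(BJ)/def2-SVP in the gas phase, and a barrier is counted from the minimum at the reactant end of the path. For the changing bonds, by bond order is meant the Wiberg bond order in the IAO basis. How many stages does the path have? The blind forecast that the path would run in one stage holds: the path has a single stage.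

Where on the path is the transition state? The transition state comes at 53% of the stretch of the path in which the bonds change. The atom to watch is C6, with its links to C7 and C3: at 51% of the stretch of the path in which the bonds change the electronic energy at B3LYP-D3(BJ)/def2-SVP in the gas phase is 26.6 kcal/mol above the minimum at the reactant end of the path, with C6-C7 at 1.89 Å (bond order 0.42), C6-C3 at 1.87 Å (0.47). The blind forecast that the transition state would be central holds: the two forming and breaking bonds have made 49% of their change in bond order at the transition state, on average: by that measure (under 40% early, over 60% late) it is central; where it lies on the way, in per cent of the stretch, is another measure.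

Do C6-C7 and C6-C3 change in step? C6-C7 reaches half of its change at 55% of the stretch of the path in which the bonds change, and C6-C3 reaches half of its change at 51% of that stretch. On the sequence, the blind forecast that the two bonds would change together along the path is left without a verdict here.

How high is the climb? The calculation gives a barrier of 29.9 kcal/mol in electronic energy above the minimum at the reactant end of the path at ωB97M-V/def2-TZVP//B3LYP-D3(BJ)/def2-SVP in the gas phase. Beside that stands a barrier of 26.6 kcal/mol in electronic energy above the minimum at the reactant end of the path at B3LYP-D3(BJ)/def2-SVP in the gas phase. The blind forecast of 27.0 kcal/mol for the barrier in electronic energy above the minimum at the reactant end of the path at B3LYP-D3(BJ)/def2-SVP in the gas phase was 0.4 kcal/mol too high, which counts as a hit.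

Staying with C6-C7 and C6-C3, the path goes on: at 99% of the stretch of the path in which the bonds change the electronic energy at B3LYP-D3(BJ)/def2-SVP in the gas phase is 5.0 kcal/mol above the minimum at the reactant end of the path, with C6-C7 at 1.56 Å (bond order 0.88), C6-C3 at 2.24 Å (0.06). The point at 99% of that stretch is not the path's end: its energy stands 9.7 kcal/mol above the minimum at the product end of the path. The whole step comes out at a reaction energy of -4.7 kcal/mol in electronic energy between the minima at the two ends of the path at B3LYP-D3(BJ)/def2-SVP in the gas phase.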